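The question is how far along its path the saddle point of this step lies, and where that stands among the steps of its class.

The answer starts at the reactant end of the path, before any bond has started to change, with the reaction as drawn: `c1ccc(-[c:8]2[n:3][n:9][n:6](-c3ccco3)[n:5]2)cc1>>c1ccc([C:8]#[N+:5][N-:6]c2ccco2)cc1.[N:3]#[N:9]`.

As drawn, from left to right, this step is a loss of dinitrogen from a 2,5-disubstituted tetrazole to a nitrile imine.

The reactant holds three rings. The central ring is the tetrazole, with five atoms: four nitrogens and one carbon. A phenyl ring of six carbons is attached to it, and so is a furan ring of five atoms, four carbons and one oxygen. The reactant carries no formal charge.

Around the central ring the labelled atoms run C8, N3, N9, N6, N5, and N5 closes back to C8. C8 is the one carbon of that ring and bears the phenyl group. N6 bears the furyl group, and the furan carbon bonded to N6 is also bonded to the furan oxygen. N3, N9 and N5 bear no substituent. The two substituted atoms, C8 and N6, are both neighbours of N5. On the other side of the ring, N3 and N9 stand between them, with N3 next to C8 and N9 next to N6.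

Two ring bonds break in this step: C8-N3 and N6-N9. These are the two bonds that tie the pair N3 and N9 to the rest of the ring. That pair leaves as `[N:3]#[N:9]`, in which N9-N3 is drawn as a triple bond. The other three ring atoms, C8, N5 and N6, stay joined as an open chain in `[C:8](#[N+:5][N-:6]c1ccco1)c1ccccc1`. In that product C8-N5 is drawn as a triple bond, N5 bears a formal positive charge and N6 a formal negative charge. N5 is bonded to N6 on both sides of the arrow. C8 keeps the phenyl group and N6 keeps the furyl group, so these two groups stand at opposite ends of the chain. The bonds within the phenyl and furan rings are absent from the list of bonds that change, and no hydrogen moves. One molecule goes in and two come out.

At B3LYP-D3(BJ)/def2-SVP in the gas phase: electronic energies, counted from the minimum at the reactant end of the path; a bond's progress is the share made of its change in Wiberg bond order between the path's two ends.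

The barrier comes to 33.0 kcal/mol, the reaction energy to +12.4 kcal/mol.

The saddle point has C8-N3 at 1.78 Å (bond order 0.54) and N6-N9 at 2.23 Å (bond order 0.27).

On the mean the two breaking bonds have come 69% of their way at the saddle point; the 74 steps of its class computed alike show a median of 68%, eight of ten between 67% and 71%: this step lies inside that span.

Of these steps the half with a reaction energy of +20.4 kcal/mol or under has its saddle points at a median of 68%, the other half at 69%: within a point of each other: in this class the two halves do not part; this step is of the less uphill half.

Over 87 classes computed alike the classes' saddle points lie at a median of 27% in the most downhill third of the classes, by their median reaction energies (-107.9 kcal/mol to -31.5 kcal/mol), of 39% in the middle third and of 51% in the third at the uphill end (-9.5 kcal/mol to +39.7 kcal/mol); this step's class, at +20.4 kcal/mol, stands in the last third; for related steps textbooks know this direction, the more downhill the earlier the saddle point, as the Hammond postulate.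

A next step of this step's class has 3 points to allow for around the class's median: eight of ten or more of its steps keep within that.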